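`C1CCC([C:7](/[CH:1]=[CH:3]\[CH:8]=[CH2:9])=[O:6])C1`

Start with what hangs on the atoms that matter. C7 is a ketone carbon: it carries the oxygen O6 by a double bond, a cyclopentyl ring on one side, and on the other an open chain of four carbons, C1, C3, C8 and C9. The chain has two double bonds joined by one single bond. C3-C1 is the double bond right next to the ketone, drawn cis, with C7 and C8 on the same side of it. C8-C3 is the single bond in the middle. C9-C8 is the second double bond, and C9 is a methylene end with two hydrogens. No bond of the cyclopentyl ring changes in this step.

Written out, the reaction is `C1CCC([C:7](/[CH:1]=[CH:3]\[CH:8]=[CH2:9])=[O:6])C1>>C1CCC([C:7]2=[CH:1][CH:3]=[CH:8][CH2:9][O:6]2)C1`.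

Count along the left side: O6, C7, C1, C3, C8 and C9 make a run of six atoms, with the oxygen at one end and the methylene carbon at the other. On the right those two ends are joined, so the product is a six-membered ring with one oxygen in it and the cyclopentyl ring still on C7. One bond forms, C9-O6, and no bond breaks. No hydrogen moves either. The rest is a reshuffle of double bonds along the run: C7-O6 drops to a single bond, C1-C7 rises to a double bond, C3-C1 drops to a single bond, C8-C3 rises to a double bond, and C9-C8 drops to a single bond. Three double bonds on the left become two on the right, and the new single bond to oxygen takes the place of the third. A chemist with this open ketone in hand wants one thing from the calculation: how high is the barrier to closing the ring?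

Each number in a solvent rests on single points at the gas-phase geometries, in electronic energy at B3LYP-D3(BJ)/def2-SVP, and is set against the gas phase; the barrier is counted from the minimum at the reactant end of the path; up to 0.5 kcal/mol counts as about the same. For the closure at C9-O6, the calculation finds a barrier of 16.6 kcal/mol in the gas phase. In the conductor-like model acetonitrile raises the barrier by 0.8 kcal/mol and toluene raises it by 0.4 kcal/mol: the second counts as about the same as in the gas phase. In SMD acetonitrile raises the barrier by 0.1 kcal/mol and toluene lowers it by 0.2 kcal/mol: both count as about the same as in the gas phase. Between the conductor-like model and SMD the barrier differs most for acetonitrile: by 0.7 kcal/mol, SMD's being the lower. The charges are IAO charges. The labelled atoms are the ketone oxygen O6, the ketone carbon C7 and the chain carbons C1, C3, C8 and C9: C9-O6 forms between the two ends of the run, C7-O6, C3-C1 and C9-C8 drop to single bonds, and C1-C7 and C8-C3 rise to double bonds. At the transition state the labelled atoms bear about as much charge, signs aside, as at the reactant end of the path. In every 100 steps computed alike whose labelled atoms bear about as much charge, signs aside, at the transition state, acetonitrile in the conductor-like model lowers the barrier in 51, raises it in 16 and leaves it about the same in 33: this step belongs to the 16 with the higher barrier; in SMD acetonitrile leaves this step's barrier about the same.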